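Two bonds have to be made and two broken in `Fc1ccc([NH2+:1][BH3-:9])cc1.C[N:6]=[CH2:2]>>Fc1ccc([NH:1][BH2:9])cc1.C[NH:6][CH3:2]`: H1-N6 and H9-C2 form, H1-N1 and B9-H9 break. As drawn, from left to right, this step is a transfer of two hydrogens from an amine borane to an imine.

Take the left side atom by atom. In `[BH3-:9][NH2+:1]c1ccc(F)cc1` the nitrogen N1 carries the aryl ring with its fluorine, the boron B9 and two hydrogens, one of them H1, and as drawn it bears the plus charge. B9 carries three hydrogens, one of them H9, and bears the minus charge. In `[CH2:2]=[N:6]C` the methylene carbon C2 is double-bonded to N6, and N6 carries a methyl group.

On the right, `[BH2:9][NH:1]c1ccc(F)cc1` has given up H1 and H9, N1 and B9 stay joined, and no formal charges remain. In `C[NH:6][CH3:2]`, N6 carries the former H1, C2 carries the former H9, and C2-N6 drops to a single bond. One hydrogen, H1, goes from nitrogen to nitrogen. The other, H9, goes from boron to carbon.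

Now for the basis of the numbers. The level is B3LYP-D3(BJ)/def2-SVP in the gas phase, the energies are given in electronic energy and a barrier is counted from the complex of the two partners, unless something else is named. Likewise, by bond order is meant the Wiberg bond order in the IAO basis.

Start with H1 and H9, the two atoms that have to move, and with the four distances that tie them to their old and new partners. In the calculation, the point at 1% of the stretch of the path in which the bonds change has an electronic energy at B3LYP-D3(BJ)/def2-SVP in the gas phase of 6.8 kcal/mol above the complex of the two partners, with 1.62 Å for H1-N6 (bond order 0.18), 2.36 Å for H9-C2 (0.02), 1.07 Å for H1-N1 (0.71), 1.23 Å for B9-H9 (0.95).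

Three matters are open about the saddle point: its place, its height and its character. Where on the path does the transition state lie? 32% of the stretch of the path in which the bonds change lies before the transition state. How high does it stand? The climb comes out as a barrier that comes to 16.5 kcal/mol above the complex of the two partners, in electronic energy at B3LYP-D3(BJ)/def2-SVP in the gas phase. Beside it stands a barrier that comes to 21.0 kcal/mol above the complex of the two partners, in electronic energy at ωB97M-V/def2-TZVP//B3LYP-D3(BJ)/def2-SVP in the gas phase. Is this an early or a late transition state? At the transition state the four forming and breaking bonds stand, on average, at 38% of their change in bond order; under 40% counts as early and over 60% as late, so it is early; the per cent of the stretch measures something else, the place on the way.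

Now the sequence of events. The path has a single stage. With H1 and H9 on separate atoms, do the bonds change together or one after the other? Along the path H1-N6 changes before H9-C2, and along the path H1-N1 changes before B9-H9. At what place on the path does each bond reach the middle of its change? For the atom H1, H1-N1 has made half of its change by 27% of the stretch of the path in which the bonds change, and H1-N6 has made half of its change by 28% of that stretch. For the atom H9, B9-H9 has made half of its change by 59% of that stretch, and H9-C2 has made half of its change by 61% of that stretch. Which of the two new bonds has come further at the transition state? At the transition state, H1-N6 is further along than H9-C2.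

Now turn to the receiving atoms: the former H1 on N6 and the former H9 on C2, with N1 and B9 as the atoms these hydrogens left. There, the point at 99% of the stretch of the path in which the bonds change has an electronic energy at B3LYP-D3(BJ)/def2-SVP in the gas phase of 17.4 kcal/mol below the complex of the two partners, with 1.01 Å for H1-N6 (bond order 0.89), 1.12 Å for H9-C2 (0.87), 2.08 Å for H1-N1 (0.02), 1.95 Å for B9-H9 (0.07). The point at 99% of that stretch is not the path's end: its energy stands 8.6 kcal/mol above the minimum at the product end of the path. The step has a reaction energy of -26.0 kcal/mol between the minima at the two ends of the path, in electronic energy at B3LYP-D3(BJ)/def2-SVP in the gas phase.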